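How high is the barrier of `COC(=O)C[N+:2](=[CH2:4])[O-:3].C[C:9](CO)=[CH2:1]>>COC(=O)C[N:2]1[CH2:4][C@@:9](C)(CO)[CH2:1][O:3]1`, and how much does that number depend on the level of theory?

Let us begin with the bonds. Two bonds have to form: C4-C9 and O3-C1. As drawn, nothing breaks outright, yet two double bonds are given up: C4-N2 drops to a single bond, and C9-C1 drops to a single bond. As drawn, from left to right, this step is a 1,3-dipolar cycloaddition of a nitrone to an alkene.

Now read the two partners off the drawing. In the nitrone, N2 carries the formal positive charge, O3 carries the formal negative charge, and C4 is a methylene end. The third substituent on N2 is a methylene group bearing the methyl ester. In the alkene, C1 is a methylene end, and C9 carries a methyl group and a hydroxymethyl group. Each new bond ties an end of the nitrone to an end of the alkene: C4 joins C9, and O3 joins C1. The product is a ring of five atoms, in the order N2, C4, C9, C1, O3.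

At the saddle point the reacting atoms form a ring of five atoms, and with the methyl group as the reference group on the alkene, this saddle point is endo. The calculation located it, and the minima on both sides, at B3LYP-D3(BJ)/def2-SVP, the geometry's own level. Every other level here is a single point on those geometries.

Two questions are open. What does going from the geometry's own level to each other level do to the barrier? And how high is the barrier at each of them? Unless something else is named, barriers are counted from the separated molecules and given in electronic energy, in the gas phase, at B3LYP-D3(BJ)/def2-SVP.

Take the shifts one at a time. One level keeps the functional of the geometry's own level and swaps the basis set. In electronic energy in the gas phase, the change from B3LYP-D3(BJ)/def2-SVP to B3LYP-D3(BJ)/6-31G(d)//B3LYP-D3(BJ)/def2-SVP moves the barrier, counted from the separated molecules, by 0.3 kcal/mol: the two values count as about the same. Two further levels change both functional and basis set. In electronic energy in the gas phase, the change from B3LYP-D3(BJ)/def2-SVP to ωB97M-V/def2-TZVP//B3LYP-D3(BJ)/def2-SVP raises the barrier, counted from the separated molecules, by 6.4 kcal/mol. For the second of these two, in electronic energy in the gas phase, the change from B3LYP-D3(BJ)/def2-SVP to ωB97X-D/def2-TZVP//B3LYP-D3(BJ)/def2-SVP raises the barrier, counted from the separated molecules, by 8.0 kcal/mol.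

Now the barriers themselves, in the same order of levels. The geometry's own level has a barrier of 8.9 kcal/mol above the separated molecules, in electronic energy at B3LYP-D3(BJ)/def2-SVP in the gas phase. The level with the swapped basis set gives a barrier of 8.6 kcal/mol above the separated molecules, in electronic energy at B3LYP-D3(BJ)/6-31G(d)//B3LYP-D3(BJ)/def2-SVP in the gas phase. The next level gives a barrier of 15.3 kcal/mol above the separated molecules, in electronic energy at ωB97M-V/def2-TZVP//B3LYP-D3(BJ)/def2-SVP in the gas phase. The last level gives a barrier of 16.9 kcal/mol above the separated molecules, in electronic energy at ωB97X-D/def2-TZVP//B3LYP-D3(BJ)/def2-SVP in the gas phase.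

One question is left: what lies at the other end of the path, where the ring has closed? The geometry's own level has a reaction energy that comes to -36.4 kcal/mol between the separate, relaxed molecules of the two sides, in electronic energy at B3LYP-D3(BJ)/def2-SVP in the gas phase. Next comes a reaction energy that comes to -37.7 kcal/mol between the separate, relaxed molecules of the two sides, in electronic energy at B3LYP-D3(BJ)/6-31G(d)//B3LYP-D3(BJ)/def2-SVP in the gas phase. After it stands a reaction energy that comes to -38.6 kcal/mol between the separate, relaxed molecules of the two sides, in electronic energy at ωB97M-V/def2-TZVP//B3LYP-D3(BJ)/def2-SVP in the gas phase. Last comes a reaction energy that comes to -35.0 kcal/mol between the separate, relaxed molecules of the two sides, in electronic energy at ωB97X-D/def2-TZVP//B3LYP-D3(BJ)/def2-SVP in the gas phase.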